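The bonds that have to be made and broken carry their atom labels in the reaction as drawn: `CS[C:4](=[S:6])[O:1][C@@:9]1(c2cccnc2)CC[CH2:7]1>>CS[C:4]([SH:6])=[O:1].c1cncc([C:9]2=[CH:7]CC2)c1`. The step drawn here, read from left to right, is a Chugaev elimination. H7-S6 forms, while H7-C7 and C9-O1 break. H7 passes from C7 to S6, and C9 parts from O1.

The reactant, `CS[C:4](=[S:6])[O:1][C:9]1(c2cccnc2)CC[CH2:7]1`, is a xanthate ester. Its C4 carries the thione sulfur S6, a methylthio group and O1, and O1 links C4 to C9. C9 is a member of a cyclobutane ring and bears no hydrogen: its four bonds go to O1, to C7, to a ring methylene on the far side, and to a pyridine ring. That pyridine ring is joined through a carbon separated from the ring nitrogen by one further carbon. C7 is a ring methylene bonded to C9, and H7 is one of its two hydrogens.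

At the transition state, S6, C4, O1, C9, C7 and H7 form a ring of six atoms.

Two molecules stand on the product side. The first, `CS[C:4](=[O:1])[SH:6]`, is a thiol: S6 now bears the former H7, C4-S6 drops to a single bond, and O1-C4 rises to a double bond, which makes C4 a carbonyl carbon that also carries the methylthio group. The second, `[CH:7]1=[C:9](c2cccnc2)CC1`, is a cyclobutene: C7-C9 rises to a double bond, C9 bears the pyridine ring, and C7 bears one hydrogen.

By reaction energy is meant the difference between the separate, relaxed molecules of the two sides; both levels are run on one set of geometries, from B3LYP-D3(BJ)/def2-SVP; all energies are electronic energies in the gas phase. For this step the calculation gives a reaction energy of 12.5 kcal/mol at B3LYP-D3(BJ)/def2-SVP and of 7.3 kcal/mol at B3LYP-D3(BJ)/def2-TZVP: a shift of -5.2 kcal/mol. Over 148 counted steps of this class, the shift has a median of -5.9 kcal/mol, eight of ten from -7.3 kcal/mol to -5.0 kcal/mol; among those counted, this step lies inside that span. As to a further step of the class, take 5.9 kcal/mol off the value at B3LYP-D3(BJ)/def2-SVP, and the result estimates that step's reaction energy at B3LYP-D3(BJ)/def2-TZVP, with a margin of 1.4 kcal/mol (how far that span reaches from its median); the margin is on the shift between the two levels alone, not on how accurate either level is. Applied to this step, the rule turns 12.5 kcal/mol into 6.6 kcal/mol (less 5.9 kcal/mol); at B3LYP-D3(BJ)/def2-TZVP the calculation gives 7.3 kcal/mol; the two values lie 0.7 kcal/mol apart, inside the margin.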